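What happens in this step, and what does its barrier come to in two kinds of calculation?

Start with the step as drawn, and with the groups on and next to its reacting atoms: `[H]/[N:1]=[C:2](\OO)[CH:5](C)[CH2:9][CH3:8]>>C/[CH:5]=[C:2](/OO)[NH2:1].[CH2:8]=[CH2:9]`. The steps of its class are taken from two public data sets and computed anew: those in which the same pattern of bonds between the same elements forms, breaks and changes in order.

The reactant is an open-chain imine, neutral and with no ring drawn. N1 carries one hydrogen and is double-bonded to C2. C2 bears a hydroperoxy group, two oxygens in a row ending in a hydrogen, and its remaining bond runs to C5. C5 is a branching carbon: it holds one hydrogen and a methyl group, and it is joined to C9. C9 is a methylene carbon joined to C8, and C8 is a methyl carbon, with H8 as one of its three hydrogens. Seen from C2, then, the carbon substituent is a sec-butyl group, attached through C5, and the hydrogen that travels sits at the far end of that chain.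

Now the bonds. H8 passes from C8 to N1: the C8-H8 bond breaks and the N1-H8 bond forms. The C5-C9 bond breaks too, and this divides the molecule in two. In the same step C9-C8 rises to a double bond, C5-C2 rises to a double bond, and C2-N1 drops to a single bond. The oxygen-oxygen bond of the hydroperoxy group and the bond to the methyl group on C5 stand outside these changes. At the saddle point the reacting atoms N1, C2, C5, C9, C8 and H8 form a ring of six atoms.

The products are ethene, from C8 and C9, and an alkene whose C2 now bears an amino group beside the hydroperoxy group, while C5 holds its methyl group and one hydrogen.

Gas phase, electronic energies, barriers from the minimum at the reactant end of the path; the geometries come from B3LYP-D3(BJ)/def2-SVP. At M06-2X/def2-TZVP this step's barrier is 62.5 kcal/mol, at ωB97M-V/def2-TZVP 64.1 kcal/mol: a move by +1.6 kcal/mol. Among the 41 steps of its class computed alike the median move is +1.7 kcal/mol; between +0.6 kcal/mol and +2.3 kcal/mol lie eight of ten: this step lies inside that span. In eight of ten or more of these steps the class's median, added to the barrier at M06-2X/def2-TZVP, gave the barrier at ωB97M-V/def2-TZVP to within 1.1 kcal/mol: on a next step of the class computed alike allow for that much. For this step the sum is 64.2 kcal/mol and the barrier at ωB97M-V/def2-TZVP 64.1 kcal/mol: 0.1 kcal/mol apart, within the allowance; taken as it is, the barrier at M06-2X/def2-TZVP misses that at ωB97M-V/def2-TZVP by 1.6 kcal/mol; this step is one of the 41 steps counted.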